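`C[O:7][CH:3]1[NH:2][C:8]1(C)N`

Of C8-O7, C8-N2, C3-O7 and C3-N2, which bonds have to be made and which broken in `C[O:7][CH:3]1[NH:2][C:8]1(C)N>>[H]/[N:2]=[CH:3]\[C:8](C)(N)[O:7]C`? In this step, as in every member of its class, a carbon-oxygen bond forms, a carbon-nitrogen bond breaks, a carbon-oxygen bond breaks and a carbon-nitrogen single bond becomes a double bond; the members are steps that start from one molecule, all from two public data sets and recomputed here. Membership goes by the changing bonds and by which of them share an atom, not by what else the molecule bears; the largest member has 10 non-hydrogen atoms.

What is the starting molecule? It is an aziridine, a three-membered ring of N2, C3 and C8. N2 bears one hydrogen. C3 bears one hydrogen and O7, the oxygen of a methoxy group. C8 bears a methyl group and an amino group, and it has no hydrogen.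

Which bond does what? C8-O7 forms, a new bond between the methoxy oxygen and the ring carbon that holds the methyl and amino groups. C8-N2 breaks, and this opens the ring. C3-O7 breaks, which leaves C3 with no oxygen on it. C3-N2 rises to a double bond.

What is new in the product? It is an open-chain imine. Its new features are the double bond between N2 and C3, with one hydrogen on each of these two atoms, and a carbon C8 that bears the methyl, amino and methoxy groups at one centre.

What do the reacting atoms form at the saddle point? There N2, C3, O7 and C8 form a ring of four atoms.

The two barriers told here count from the minimum at the reactant end of the path; in this class one molecule passes through the saddle point; all at B3LYP-D3(BJ)/def2-SVP in the gas phase, the geometries and harmonic frequencies too. The energy that vibrations keep at absolute zero, the zero-point energy, differs between starting point and saddle point: that difference is added to the electronic barrier. For this step the calculation gives 39.6 kcal/mol in electronic energy and 36.9 kcal/mol with zero-point energy: its correction is -2.7 kcal/mol. The class is counted over 134 steps: their median correction is -3.2 kcal/mol, and four in five of them fall between -4.0 kcal/mol and -2.3 kcal/mol; the step told here lies inside that range. With 3.2 kcal/mol taken off, the electronic barrier met the barrier with zero-point energy within 0.9 kcal/mol in at least four of five counted steps; the same serves for a further step of the class. 39.6 kcal/mol less 3.2 kcal/mol leaves 36.4 kcal/mol; computed: 36.9 kcal/mol; the gap, 0.5 kcal/mol, lies inside the margin.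

How often such an estimate holds was counted on some computed cases of the class; for further cases it may hold less often.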